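Question: which way round does the diazo compound `C=C[C:3](=[N+:6]=[N-:2])C(=O)OC` add across the alkyne `[CH:1]#[C:4]c1ccoc1`, and what barrier does each orientation have?

The diazo carbon C3 carries a vinyl group and a methyl ester group. It is bonded to N6, the central nitrogen of a chain that ends in N2; N6 bears the formal positive charge and N2 the formal negative one. In the alkyne, C4 carries the furyl ring and C1 carries hydrogen.

Two orientations are open. The substituted carbon at carbon path is drawn `C=C[C:3](C(=O)OC)=[N+:6]=[N-:2].c1cc([C:4]#[CH:1])co1>>C=C[C@@:3]1(C(=O)OC)[N:6]=[N:2][CH:1]=[C:4]1c1ccoc1`: C3-C4 forms and N2-C1 forms. The substituted carbon at nitrogen path is drawn `C=C[C:3](C(=O)OC)=[N+:6]=[N-:2].c1cc([C:4]#[CH:1])co1>>C=C[C@:3]1(C(=O)OC)[N:6]=[N:2][C:4](c2ccoc2)=[CH:1]1`: C3-C1 forms and N2-C4 forms. Each product has a five-membered ring made of C3, N6, N2, C1 and C4, with the vinyl and ester groups both on C3. In each product C3-N6 drops to a single bond, and the triple bond C4-C1 becomes a double bond.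

From these structures the forecaster reasoned that C3 would be the nucleophilic end of the dipole. It reasoned that the furyl ring would polarise the alkyne and make C1 the more electrophilic carbon. The forecaster expected that C4 would be better at taking the developing bond to the electrophilic nitrogen. That match should favour bonding C3 to C1 and N2 to C4. The forecaster thought that the furyl ring on C4 would get in the way of the vinyl and ester groups on C3 in the substituted carbon at carbon path. The forecaster argued that the furyl ring would cost little next to the slim nitrogen end in the other orientation. The forecaster judged that the substituted carbon at nitrogen path would have the lower barrier, and it guessed a size for the gap.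

The setting, unless another is named: electronic energy, ωB97M-V/def2-TZVP//B3LYP-D3(BJ)/def2-SVP, the gas phase, with a barrier measured from the separated molecules. On the order of the two barriers, the blind forecast that the substituted carbon at nitrogen path would have the lower barrier holds: the barrier in electronic energy above the separated molecules at ωB97M-V/def2-TZVP//B3LYP-D3(BJ)/def2-SVP in the gas phase on the substituted carbon at carbon path, 21.4 kcal/mol, is higher than that on the substituted carbon at nitrogen path, 20.0 kcal/mol. The blind forecast of 3.0 kcal/mol for the gap by which the substituted carbon at nitrogen path would lie below the other, both barriers taken in electronic energy above the separated molecules at ωB97M-V/def2-TZVP//B3LYP-D3(BJ)/def2-SVP in the gas phase, came out 1.6 kcal/mol too large, which counts as a hit.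

Each of these barriers belongs to a saddle point on the way to the ring. By bond order is meant the Wiberg bond order in the IAO basis, by charge the IAO charge, at B3LYP-D3(BJ)/def2-SVP. At both transition states the reacting atoms form a ring of five atoms, and in both the ester carbonyl group is s-trans to the reacting C3-N6 bond. The optimised geometries have 2.40 Å for C3-C4 and 2.02 Å for N2-C1 at the transition state of the substituted carbon at carbon path, against 2.21 Å for C3-C1 and 2.22 Å for N2-C4 at the transition state of the substituted carbon at nitrogen path. The transition state is early in both paths.

On the computed barriers, the substituted carbon at nitrogen path is favoured over the substituted carbon at carbon path, of the paths computed: the barrier in electronic energy above the separated molecules at ωB97M-V/def2-TZVP//B3LYP-D3(BJ)/def2-SVP in the gas phase of the substituted carbon at nitrogen path lies 1.4 kcal/mol below that of the substituted carbon at carbon path. Only part of the levels tried name this same winner.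

The charges at the two saddle points come next. The charge on C3 at the transition state of the substituted carbon at carbon path, -0.03 e, and that at the transition state of the substituted carbon at nitrogen path, -0.01 e, are about the same. The hydrogen-bearing carbon of the alkyne carries -0.20 e on C1 at the transition state of the substituted carbon at carbon path, and -0.23 e on C1 at the transition state of the substituted carbon at nitrogen path. The furyl-bearing carbon carries -0.03 e on C4 at the transition state of the substituted carbon at carbon path, and -0.05 e on C4 at the transition state of the substituted carbon at nitrogen path. The end of the diazo chain carries -0.04 e on N2 at the transition state of the substituted carbon at carbon path, and -0.06 e on N2 at the transition state of the substituted carbon at nitrogen path.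

Now the two ring products: the reaction energy in electronic energy between the separate, relaxed molecules of the two sides at ωB97M-V/def2-TZVP//B3LYP-D3(BJ)/def2-SVP in the gas phase on the substituted carbon at nitrogen path, -44.0 kcal/mol, is higher than that on the substituted carbon at carbon path, -45.3 kcal/mol.

Finally, the level of the geometries: the barrier in electronic energy above the separated molecules at B3LYP-D3(BJ)/def2-SVP in the gas phase on the substituted carbon at carbon path, 15.5 kcal/mol, and that on the substituted carbon at nitrogen path, 16.1 kcal/mol, are about the same.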